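Two bonds have to be made in `Clc1ccc([CH:5]=[N+:8]=[N-:4])cc1.c1coc([C:9]#[CH:3])c1>>Clc1ccc([C@@H:5]2[N:8]=[N:4][C:9](c3ccco3)=[CH:3]2)cc1`: C5-C3 forms between the diazo carbon and the terminal alkyne carbon, and N4-C9 forms between the outer nitrogen and the alkyne carbon that bears the furan ring. Neither partner loses an atom. C5-N8 drops to a single bond, and C3-C9, a triple bond as drawn, is a double bond in the product. The formal charges drawn on N8 and N4 are gone in the product.

The step drawn here, read from left to right, is a 1,3-dipolar cycloaddition of a diazo compound to an alkyne.

How high is the barrier of this step? Does one number answer that, or does the answer depend on the kind of energy quoted? How far apart do the values lie across levels of theory and media?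

Any figure needs its terms stated. Unless something else is named, barriers are counted from the separated molecules and given in electronic energy, in the gas phase, at ωB97M-V/def2-TZVP//B3LYP-D3(BJ)/def2-SVP. Starting from the bare electronic energy, the calculation gives a barrier of 15.2 kcal/mol above the separated molecules, in electronic energy at ωB97M-V/def2-TZVP//B3LYP-D3(BJ)/def2-SVP in the gas phase. The next kind of energy brings a barrier of 16.0 kcal/mol above the separated molecules, in electronic energy with zero-point energy at ωB97M-V/def2-TZVP//B3LYP-D3(BJ)/def2-SVP in the gas phase. Then comes a barrier of 15.7 kcal/mol above the separated molecules, in enthalpy at ωB97M-V/def2-TZVP//B3LYP-D3(BJ)/def2-SVP in the gas phase. The step into free energy opens with a barrier of 27.4 kcal/mol above the separated molecules, in free energy (harmonic, 1 atm) at ωB97M-V/def2-TZVP//B3LYP-D3(BJ)/def2-SVP in the gas phase. The treatment of the low modes then enters, with a barrier of 29.3 kcal/mol above the separated molecules, in free energy (low modes after Grimme, 1 atm) at ωB97M-V/def2-TZVP//B3LYP-D3(BJ)/def2-SVP in the gas phase.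

One choice remains among the free energies. The standard state of a free energy for a dissolved species is the reference concentration at which that species is taken to be present. On that footing the saddle point stands at a barrier of 25.5 kcal/mol above the separated molecules, in free energy (harmonic, 1 M) at ωB97M-V/def2-TZVP//B3LYP-D3(BJ)/def2-SVP in the gas phase. Its counterpart is a barrier of 27.4 kcal/mol above the separated molecules, in free energy (low modes after Grimme, 1 M) at ωB97M-V/def2-TZVP//B3LYP-D3(BJ)/def2-SVP in the gas phase.

The geometries now stay as they are. With the saddle point and the minima on both sides kept as optimised at B3LYP-D3(BJ)/def2-SVP, the barrier in electronic energy above the separated molecules in the gas phase comes to 12.0 kcal/mol at B3LYP-D3(BJ)/def2-SVP, 14.4 kcal/mol at B3LYP-D3(BJ)/def2-TZVP, 13.0 kcal/mol at PBE0-D3(BJ)/def2-TZVP, 15.0 kcal/mol at ωB97X-D/def2-SVP and 15.2 kcal/mol at ωB97M-V/def2-TZVP. Each of these can also be read against the level of the geometry. In a first comparison, with B3LYP-D3(BJ)/def2-SVP as the reference, B3LYP-D3(BJ)/def2-TZVP//B3LYP-D3(BJ)/def2-SVP gives a barrier, counted from the separated molecules, that is 2.4 kcal/mol higher, in electronic energy in the gas phase. In a second, with B3LYP-D3(BJ)/def2-SVP as the reference, PBE0-D3(BJ)/def2-TZVP//B3LYP-D3(BJ)/def2-SVP moves the barrier, counted from the separated molecules, by no more than 1.0 kcal/mol, in electronic energy in the gas phase: the two values count as about the same. In a third, with B3LYP-D3(BJ)/def2-SVP as the reference, ωB97X-D/def2-SVP//B3LYP-D3(BJ)/def2-SVP gives a barrier, counted from the separated molecules, that is 3.0 kcal/mol higher, in electronic energy in the gas phase.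

Continuum media come last. For one solvent, the barrier, counted from the separated molecules, moves by 0.8 kcal/mol on the way from the gas phase into a conductor-like polarizable continuum model of acetonitrile, at B3LYP-D3(BJ)/def2-SVP, in electronic energy: the two values count as about the same; and the barrier, counted from the separated molecules, moves by 0.2 kcal/mol on the way from the gas phase into the SMD (solvation model based on density) continuum model of acetonitrile, at B3LYP-D3(BJ)/def2-SVP, in electronic energy: the two values count as about the same. For the other, the barrier, counted from the separated molecules, moves by 0.5 kcal/mol on the way from the gas phase into a conductor-like polarizable continuum model of toluene, at B3LYP-D3(BJ)/def2-SVP, in electronic energy: the two values count as about the same; and the barrier, counted from the separated molecules, moves by 0.3 kcal/mol on the way from the gas phase into the SMD (solvation model based on density) continuum model of toluene, at B3LYP-D3(BJ)/def2-SVP, in electronic energy: the two values count as about the same.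

What remains is where the step leads: the product `Clc1ccc([C@H:5]2[CH:3]=[C:9](c3ccco3)[N:4]=[N:8]2)cc1`, whose ring holds the five atoms C5, N8, N4, C9 and C3. The step ends on a -42.1 kcal/mol reaction energy between the minima at the two ends of the path, in electronic energy at B3LYP-D3(BJ)/def2-SVP in the gas phase. The same minima show a -48.3 kcal/mol reaction energy between the minima at the two ends of the path, in electronic energy at ωB97M-V/def2-TZVP//B3LYP-D3(BJ)/def2-SVP in the gas phase.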